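We begin with what is drawn on the board: `C[CH:3]=[N+:8]=[N-:9].C/[CH:2]=[CH:7]/[N+](=O)[O-]>>C[C@H:3]1[N:8]=[N:9][C@@H:2](C)[C@@H:7]1[N+](=O)[O-]`. On the left, C3 carries a methyl group and one hydrogen, and it stands at the end of the chain C3, N8, N9. N8 bears the formal positive charge and N9 the formal negative charge. In the alkene, C7 carries the nitro group, and its neighbour C2 carries a methyl group. On the right, C3-C7 and N9-C2 are new bonds, while C3-N8 and C7-C2 each drop to a single bond. The atoms C3, N8, N9, C2 and C7 thus close a ring of five.

The step drawn here, read from left to right, is a 1,3-dipolar cycloaddition of a diazo compound to an alkene.

The forecaster reasoned that the nitro group would lower the empty orbital of the alkene and that the methyl group on C3 would raise the filled orbital of the dipole. It reasoned that the small gap between them should make the transition state cheap to reach. The forecaster expected a small extra cost from the mismatched regiochemistry and from pyramidalizing C7. For the overall balance, the forecaster argued that two pi bonds would become two sigma bonds and that the step should be strongly exothermic. The forecaster assumed that weak nitrogen-nitrogen pi bonding in the azo group and the lost conjugation of the alkene with the nitro group would temper that release.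

Now we fix our convention: unless something else is named, barriers are counted from the separated molecules and given in electronic energy, in the gas phase, at ωB97M-V/def2-TZVP//B3LYP-D3(BJ)/def2-SVP. On that footing the calculation gives a barrier that comes to 9.1 kcal/mol above the separated molecules, in electronic energy at ωB97M-V/def2-TZVP//B3LYP-D3(BJ)/def2-SVP in the gas phase. The blind forecast of 12.0 kcal/mol for the barrier in electronic energy above the separated molecules at ωB97M-V/def2-TZVP//B3LYP-D3(BJ)/def2-SVP in the gas phase came out 2.9 kcal/mol too high.

Let us walk through the kinds of energy, one at a time. Next on the board goes a barrier that comes to 10.9 kcal/mol above the separated molecules, in electronic energy with zero-point energy at ωB97M-V/def2-TZVP//B3LYP-D3(BJ)/def2-SVP in the gas phase. The enthalpy of activation is the enthalpy difference between the transition state and the reactants, meaning the energy with its zero-point and thermal terms and the pressure-volume term included. For this kind of energy we write a barrier that comes to 10.0 kcal/mol above the separated molecules, in enthalpy at ωB97M-V/def2-TZVP//B3LYP-D3(BJ)/def2-SVP in the gas phase. Free energy is the next entry, and we note a barrier that comes to 24.0 kcal/mol above the separated molecules, in free energy (harmonic, 1 atm) at ωB97M-V/def2-TZVP//B3LYP-D3(BJ)/def2-SVP in the gas phase. Treating the low modes differently, we arrive at a barrier that comes to 24.3 kcal/mol above the separated molecules, in free energy (low modes after Grimme, 1 atm) at ωB97M-V/def2-TZVP//B3LYP-D3(BJ)/def2-SVP in the gas phase. Changing the standard state, we get a barrier that comes to 22.1 kcal/mol above the separated molecules, in free energy (harmonic, 1 M) at ωB97M-V/def2-TZVP//B3LYP-D3(BJ)/def2-SVP in the gas phase. With both changes in place, we have a barrier that comes to 22.4 kcal/mol above the separated molecules, in free energy (low modes after Grimme, 1 M) at ωB97M-V/def2-TZVP//B3LYP-D3(BJ)/def2-SVP in the gas phase.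

Now the starting point of the count. The two partners also form a complex, and that minimum gives us a second zero. From there the calculation has a barrier that comes to 14.6 kcal/mol above the complex of the two partners, in electronic energy at ωB97M-V/def2-TZVP//B3LYP-D3(BJ)/def2-SVP in the gas phase. The same saddle point stands at a barrier that comes to 18.0 kcal/mol above the complex of the two partners, in free energy (harmonic, 1 atm) at ωB97M-V/def2-TZVP//B3LYP-D3(BJ)/def2-SVP in the gas phase.

Finally, we look at where the step leads. The path ends with a reaction energy that comes to -36.0 kcal/mol between the minima at the two ends of the path, in electronic energy at ωB97M-V/def2-TZVP//B3LYP-D3(BJ)/def2-SVP in the gas phase. The geometry level has a reaction energy that comes to -27.4 kcal/mol between the minima at the two ends of the path, in electronic energy at B3LYP-D3(BJ)/def2-SVP in the gas phase. The two sides show a reaction energy that comes to -41.6 kcal/mol between the separate, relaxed molecules of the two sides, in electronic energy at ωB97M-V/def2-TZVP//B3LYP-D3(BJ)/def2-SVP in the gas phase. The blind forecast of -35.0 kcal/mol for the reaction energy in electronic energy between the separate, relaxed molecules of the two sides at ωB97M-V/def2-TZVP//B3LYP-D3(BJ)/def2-SVP in the gas phase came out 6.6 kcal/mol too high.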